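Begin with the drawing, the one thing here that needs no trust: `CC(=O)[C:8]#[N+:6][S-:7].C/[CH:3]=[N:1]/c1ccc(Cl)cc1>>CC(=O)[C:8]1=[N:6][S:7][N:1](c2ccc(Cl)cc2)[C@@H:3]1C`. An acetyl group sits on C8, the carbon end of the chain C8, N6, S7. A methyl group sits on C3, and a para-chlorophenyl ring sits on N1; these two atoms share the imine double bond. The step drawn here, read from left to right, is a 1,3-dipolar cycloaddition of a nitrile sulfide to an imine. This way round is one of two ways in which these two partners could add; calculation alone does not settle which way such partners take in an experiment. To keep the names straight, partner A is `CC(=O)[C:8]#[N+:6][S-:7]`, which bears N6, S7 and C8, and partner B is `C/[CH:3]=[N:1]/c1ccc(Cl)cc1`, which bears N1 and C3.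

What must change? Two bonds form, C8-C3 and S7-N1, and the product holds a five-membered ring. C3-N1 drops to a single bond, while C8-N6 is drawn triple on the left and double on the right. That leaves the open questions. What are the lengths at the transition state, which new bond comes first, how high is the climb, and where does the step end?

Lengths can be checked directly. The optimised transition state has C8-C3 at 2.02 Å and S7-N1 at 2.94 Å at the transition state. For comparison, the closed ring has C8-C3 measuring 1.53 Å at the product end of the path and S7-N1 measuring 1.77 Å. A length alone leaves the amount of bonding open, so a second measure is needed. Here charges are IAO charges and bond orders are Wiberg bond orders in the IAO basis, at B3LYP-D3(BJ)/def2-SVP. At the saddle point, the bond order of C8-C3 at the transition state, 0.38, is larger than that of S7-N1, 0.17. C8-C3 stands at 39% of its change in bond order at the transition state, and S7-N1 stands at 19% of its change in bond order. Does that settle the sequence along the whole path? Along the path C8-C3 changes before S7-N1. Is there an intermediate to look for between the two closures? The path has a single stage, and the transition state is early.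

Now the cost. For the energies, the level is ωB97M-V/def2-TZVP//B3LYP-D3(BJ)/def2-SVP in the gas phase, the energies are given in electronic energy and a barrier is counted from the complex of the two partners, unless something else is named. How high is the climb? The calculation gives a 20.4 kcal/mol barrier at ωB97M-V/def2-TZVP//B3LYP-D3(BJ)/def2-SVP in the gas phase, in electronic energy, above the complex of the two partners. What does it take to bend each partner into shape? The electronic distortion energy of partner A at B3LYP-D3(BJ)/def2-SVP in the gas phase, 15.5 kcal/mol, is larger than that of partner B, 7.9 kcal/mol. And where does the step end? The path closes with a reaction energy of -33.0 kcal/mol at ωB97M-V/def2-TZVP//B3LYP-D3(BJ)/def2-SVP in the gas phase, in electronic energy, between the minima at the two ends of the path.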